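`COc1cccc([C:4]#[N+:9][O-:2])c1.FC(F)(F)[C:6]#[CH:1]`

The ring in which the bonds change has five atoms: C4, N9 and O2 from one molecule, C6 and C1 from the other. The reaction as drawn, with these labels, is `COc1cccc([C:4]#[N+:9][O-:2])c1.FC(F)(F)[C:6]#[CH:1]>>COc1cccc(-[c:4]2[n:9][o:2][cH:1][c:6]2C(F)(F)F)c1`. As drawn, from left to right, this step is a 1,3-dipolar cycloaddition of a nitrile oxide to an alkyne. The trifluoromethyl group stands on C6, C1 carries the hydrogen, and the aryl ring stays on C4. C4-C6 is a new bond, O2-C1 is a new bond, and the five atoms close into the ring of the product.

How high is the saddle point on the way to that ring, and is its height one number or several? A convention has to come first: energies are given in electronic energy at ωB97M-V/def2-TZVP//B3LYP-D3(BJ)/def2-SVP in the gas phase and a barrier is counted from the separated molecules, unless something else is named. In the calculation, the bare electronic energy gives a 10.7 kcal/mol barrier above the separated molecules, in electronic energy at ωB97M-V/def2-TZVP//B3LYP-D3(BJ)/def2-SVP in the gas phase.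

Does the vibrational energy of the molecules move this figure? Zero-point energy is the energy of vibration that a molecule keeps even in its lowest state. With that term the saddle point has an 11.4 kcal/mol barrier above the separated molecules, in electronic energy with zero-point energy at ωB97M-V/def2-TZVP//B3LYP-D3(BJ)/def2-SVP in the gas phase. The same comparison at the geometry level settles the shift: at B3LYP-D3(BJ)/def2-SVP in the gas phase, electronic energy with zero-point energy in place of electronic energy moves the barrier, counted from the separated molecules, by 0.7 kcal/mol: the two values count as about the same.

What does enthalpy do? The next kind of energy comes out with an 11.1 kcal/mol barrier above the separated molecules, in enthalpy at ωB97M-V/def2-TZVP//B3LYP-D3(BJ)/def2-SVP in the gas phase. Again there is a comparison at the geometry level: at B3LYP-D3(BJ)/def2-SVP in the gas phase, enthalpy in place of electronic energy moves the barrier, counted from the separated molecules, by 0.4 kcal/mol: the two values count as about the same.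

And free energy? The harmonic treatment yields a 23.6 kcal/mol barrier above the separated molecules, in free energy (harmonic, 1 atm) at ωB97M-V/def2-TZVP//B3LYP-D3(BJ)/def2-SVP in the gas phase. The shift reads the same way from the geometry level: at B3LYP-D3(BJ)/def2-SVP in the gas phase, free energy (harmonic, 1 atm) in place of electronic energy raises the barrier, counted from the separated molecules, by 12.9 kcal/mol.

Does the treatment of the low modes matter? With the low modes after Grimme the step has a 24.7 kcal/mol barrier above the separated molecules, in free energy (low modes after Grimme, 1 atm) at ωB97M-V/def2-TZVP//B3LYP-D3(BJ)/def2-SVP in the gas phase. For this treatment, at B3LYP-D3(BJ)/def2-SVP in the gas phase, free energy (low modes after Grimme, 1 atm) in place of electronic energy raises the barrier, counted from the separated molecules, by 14.0 kcal/mol.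

What of the standard state? Keeping those low modes and changing the standard state gives a 22.8 kcal/mol barrier above the separated molecules, in free energy (low modes after Grimme, 1 M) at ωB97M-V/def2-TZVP//B3LYP-D3(BJ)/def2-SVP in the gas phase. The harmonic counterpart is a 21.7 kcal/mol barrier above the separated molecules, in free energy (harmonic, 1 M) at ωB97M-V/def2-TZVP//B3LYP-D3(BJ)/def2-SVP in the gas phase.

From where is the climb counted? Counted from the complex, the saddle point has a 17.4 kcal/mol barrier above the complex of the two partners, in electronic energy at ωB97M-V/def2-TZVP//B3LYP-D3(BJ)/def2-SVP in the gas phase. The free energy from the same complex comes to an 18.8 kcal/mol barrier above the complex of the two partners, in free energy (low modes after Grimme, 1 atm) at ωB97M-V/def2-TZVP//B3LYP-D3(BJ)/def2-SVP in the gas phase.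

How far apart do the two zeros lie? Counted from the complex of the two partners the barrier in electronic energy at B3LYP-D3(BJ)/def2-SVP in the gas phase is 9.7 kcal/mol higher than counted from the separated molecules. Keep basis-set superposition in mind: with a double-zeta basis, partners that sit close use each other's basis functions, so the complex and the saddle point both come out a few kcal/mol too low relative to the separated molecules.

Where does the step lead? It leads to `COc1cccc(-c2nocc2C(F)(F)F)c1`. The geometry level has a -76.4 kcal/mol reaction energy between the minima at the two ends of the path, in electronic energy at B3LYP-D3(BJ)/def2-SVP in the gas phase. The step has a -82.0 kcal/mol reaction energy between the minima at the two ends of the path, in electronic energy at ωB97M-V/def2-TZVP//B3LYP-D3(BJ)/def2-SVP in the gas phase.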